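`CS[C:2](=[S:8])[O:6][C:4](C)(C)[CH3:3]`

Groups at the reacting atoms, as drawn: C2 is the thiocarbonyl carbon and carries a methylthio group, O6 joins it to C4, and C4 is the central carbon of a tert-butyl group, with C3 as one of that group's three methyl carbons: `CS[C:2](=[S:8])[O:6][C:4](C)(C)[CH3:3]>>CS[C:2]([SH:8])=[O:6].C[C:4](C)=[CH2:3]`. The step drawn here, read from left to right, is a Chugaev elimination. The left side is a single molecule, `CS[C:2](=[S:8])[O:6][C:4](C)(C)[CH3:3]`, with S8 double-bonded to C2 and H3 as one of the hydrogens on C3. The right side is two molecules. One is `CS[C:2](=[O:6])[SH:8]`, in which S8 carries the former H3 and C2 is a carbonyl carbon. The other is the alkene `[CH2:3]=[C:4](C)C`, with C3 as its methylene end. H3-S8 forms. H3-C3 breaks. C4-O6 breaks, and that separates the tert-butyl carbons from the fragment holding C2. C3-C4 rises to a double bond, O6-C2 rises to a double bond, and C2-S8 drops to a single bond. At the transition state the reacting atoms form a ring of six atoms: H3, S8, C2, O6, C4 and C3. Each reaction energy is the difference between the separate, relaxed molecules of the two sides: what the product side has, less what the reactant side has; in this class one molecule becomes two; everything here is at B3LYP-D3(BJ)/def2-SVP in the gas phase, the geometries and harmonic frequencies too. This step's reaction energy: 15.0 kcal/mol in electronic energy, 10.4 kcal/mol with zero-point energy; the correction is -4.6 kcal/mol. Zero-point energy is what vibrations hold even at absolute zero; one molecule ends as two, so some vibrations have turned into free motion, and the product side holds less zero-point energy. Leaving the class aside and counting all 8,144 computed steps in which one molecule becomes two, none larger than 24 non-hydrogen atoms, the median correction is -3.8 kcal/mol, four in five from -5.0 kcal/mol to -2.4 kcal/mol; where no class is known, take 3.8 kcal/mol off the electronic reaction energy and keep a margin of 1.4 kcal/mol. The 152 steps counted for this class have their median correction at -5.0 kcal/mol, and four in five of the corrections lie between -5.5 kcal/mol and -4.5 kcal/mol; this step lies inside that range. The reaction energy with zero-point energy of a further step of this class is estimated by its electronic reaction energy less 5.0 kcal/mol, the margin being 0.5 kcal/mol, as far as that range reaches from the median; the two margins come from how far the corrections scatter; the error of the level itself is in neither. For this step the count of molecules alone leads to 11.2 kcal/mol, the calculation to 10.4 kcal/mol: a gap of 0.8 kcal/mol, inside the count's margin of 1.4 kcal/mol. The class's rule yields 15.0 kcal/mol less 5.0 kcal/mol, that is 10.0 kcal/mol, and leaves 0.4 kcal/mol to the computed 10.4 kcal/mol: inside the class's margin of 0.5 kcal/mol; the nearer estimate is the class's.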